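The ring in which the bonds change holds six atoms at the saddle point of `Br[C:9]([CH:7]=[CH2:6])=[CH2:8].CS[C:3]1=[CH:4]C(=O)C=CC1=O>>CS[C@@:3]12C(=O)C=CC(=O)[C@@H:4]1[CH2:8][C:9](Br)=[CH:7][CH2:6]2`: C3, C4, C8, C9, C7 and C6. The step drawn here, read from left to right, is a Diels-Alder reaction. In the diene `[CH2:6]=[CH:7][C:9](=[CH2:8])Br`, C9 carries the bromine and bears the methylene end C8, while C7 bears the methylene end C6. In the dienophile `CS[C:3]1=[CH:4]C(=O)C=CC1=O`, a six-membered ring with two carbonyl groups, C3 carries the methylthio group and is double-bonded to C4. Two bonds form, C6-C3 and C8-C4. C3-C4, C6-C7 and C9-C8 each drop to a single bond, and C7-C9 rises to a double bond. The saddle point is exo: the rest of the dienophile's ring, the ring that holds C3 and C4, points away from the diene's two inner carbons, C7 and C9.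

The saddle point and the minima on both sides were optimised at B3LYP-D3(BJ)/def2-SVP, and each further level is a single point on those structures. How high is the barrier at each of these levels? What does the reaction energy come to? How far does each barrier stand from the one at the geometry's own level?

Unless something else is named, an energy here is an electronic energy at B3LYP-D3(BJ)/def2-SVP in the gas phase and a barrier is counted from the separated molecules. The geometry's own level assigns the step a barrier of 7.8 kcal/mol at B3LYP-D3(BJ)/def2-SVP in the gas phase, in electronic energy, above the separated molecules. The first single point gives a barrier of 12.0 kcal/mol at B3LYP-D3(BJ)/def2-TZVP//B3LYP-D3(BJ)/def2-SVP in the gas phase, in electronic energy, above the separated molecules. The next one brings a barrier of 5.5 kcal/mol at PBE0-D3(BJ)/def2-SVP//B3LYP-D3(BJ)/def2-SVP in the gas phase, in electronic energy, above the separated molecules. A third single point yields a barrier of 15.1 kcal/mol at M06-2X/def2-TZVP//B3LYP-D3(BJ)/def2-SVP in the gas phase, in electronic energy, above the separated molecules, and the fourth yields a barrier of 16.0 kcal/mol at ωB97M-V/def2-TZVP//B3LYP-D3(BJ)/def2-SVP in the gas phase, in electronic energy, above the separated molecules.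

For the whole step from the two reactants to the bicyclic product, the geometry's own level has a -43.0 kcal/mol reaction energy at B3LYP-D3(BJ)/def2-SVP in the gas phase, in electronic energy, between the separate, relaxed molecules of the two sides. The first two single points give a -34.5 kcal/mol reaction energy at B3LYP-D3(BJ)/def2-TZVP//B3LYP-D3(BJ)/def2-SVP in the gas phase, in electronic energy, between the separate, relaxed molecules of the two sides and a -53.6 kcal/mol reaction energy at PBE0-D3(BJ)/def2-SVP//B3LYP-D3(BJ)/def2-SVP in the gas phase, in electronic energy, between the separate, relaxed molecules of the two sides. The remaining two give a -41.8 kcal/mol reaction energy at M06-2X/def2-TZVP//B3LYP-D3(BJ)/def2-SVP in the gas phase, in electronic energy, between the separate, relaxed molecules of the two sides and a -45.4 kcal/mol reaction energy at ωB97M-V/def2-TZVP//B3LYP-D3(BJ)/def2-SVP in the gas phase, in electronic energy, between the separate, relaxed molecules of the two sides.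

The shifts against the geometry's own level come in the same sequence. To start with, in electronic energy in the gas phase, the change from B3LYP-D3(BJ)/def2-SVP to B3LYP-D3(BJ)/def2-TZVP//B3LYP-D3(BJ)/def2-SVP raises the barrier, counted from the separated molecules, by 4.2 kcal/mol. Next, in electronic energy in the gas phase, the change from B3LYP-D3(BJ)/def2-SVP to PBE0-D3(BJ)/def2-SVP//B3LYP-D3(BJ)/def2-SVP lowers the barrier, counted from the separated molecules, by 2.3 kcal/mol. For the third single point, in electronic energy in the gas phase, the change from B3LYP-D3(BJ)/def2-SVP to M06-2X/def2-TZVP//B3LYP-D3(BJ)/def2-SVP raises the barrier, counted from the separated molecules, by 7.3 kcal/mol. Finally, in electronic energy in the gas phase, the change from B3LYP-D3(BJ)/def2-SVP to ωB97M-V/def2-TZVP//B3LYP-D3(BJ)/def2-SVP raises the barrier, counted from the separated molecules, by 8.2 kcal/mol.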